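The azide `COC[N:1]=[N+:2]=[N-:5]` carries a methoxymethyl group on N1, and the alkene `C[C:4](C)=[CH:7]C1CC1` carries two methyl groups on C4 and a cyclopropyl ring on C7. The reaction as drawn is `COC[N:1]=[N+:2]=[N-:5].C[C:4](C)=[CH:7]C1CC1>>COC[N:1]1[N:2]=[N:5][C@H:7](C2CC2)[C:4]1(C)C`. N1-C4 forms, N5-C7 forms, and the two new bonds close a ring. The second member, `N#CC[N:1]=[N+:2]=[N-:5].C[C:4](C)=[CH:7]C1CC1>>C[C:4]1(C)[N:1](CC#N)[N:2]=[N:5][C@@H:7]1C1CC1`, uses the same alkene, and its azide `N#CC[N:1]=[N+:2]=[N-:5]` carries a cyanomethyl group on N1. The one change sits on N1, an atom that gains a bond. In each azide a methylene carbon stands on that nitrogen, and the methoxy or the cyano group stands on the methylene.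

The forecaster reasoned that the two methyl groups and the cyclopropyl ring would push electron density into the double bond. The azide would then act as the acceptor, and anything that lowered its empty orbital should help. A cyano group on the methylene was expected to withdraw electron density through that carbon and to make the azide a better acceptor. A methoxy group should withdraw much more weakly, and the forecaster thought its oxygen lone pairs could partly compensate. The forecaster expected the cyanomethyl member to have the lower barrier, and it guessed a gap in keeping with a withdrawal passed through one saturated carbon.

Here the level is ωB97M-V/def2-TZVP//B3LYP-D3(BJ)/def2-SVP in the gas phase, energies are told in electronic energy and a barrier is measured from the separated molecules, save where something else is named. The blind forecast that the cyanomethyl member would have the lower barrier holds: the barrier in electronic energy above the separated molecules at ωB97M-V/def2-TZVP//B3LYP-D3(BJ)/def2-SVP in the gas phase for the cyanomethyl member, 19.4 kcal/mol, is lower than that for the methoxymethyl member, 21.4 kcal/mol. On the size of the gap, the blind forecast of 1.7 kcal/mol for the gap by which the cyanomethyl member would lie below the other, both barriers taken in electronic energy above the separated molecules at ωB97M-V/def2-TZVP//B3LYP-D3(BJ)/def2-SVP in the gas phase, came out 0.3 kcal/mol too small, which counts as a hit. The barrier in electronic energy above the separated molecules at ωB97M-V/def2-TZVP//B3LYP-D3(BJ)/def2-SVP in the gas phase of the methoxymethyl member lies 2.0 kcal/mol above that of the cyanomethyl member.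

In each transition state the reacting atoms form a ring of five atoms. Next to ask about is N1-C4, the new bond on the changed nitrogen, and then N5-C7 at the terminal nitrogen. The bond orders are of Wiberg's kind, in the IAO basis, at B3LYP-D3(BJ)/def2-SVP. The two members are about the same in the mean share of their change in bond order that the two forming bonds have made, the share of its change in bond order that N1-C4 has made, the share of its change in bond order that N5-C7 has made and the synchronicity, all at the transition state. As for the place of the saddle point on the path, the transition state is early in both members. The step ends at the ring products `COCN1N=N[C@H](C2CC2)C1(C)C` and `CC1(C)[C@@H](C2CC2)N=NN1CC#N`, and the reaction energy in electronic energy between the separate, relaxed molecules of the two sides at ωB97M-V/def2-TZVP//B3LYP-D3(BJ)/def2-SVP in the gas phase for the methoxymethyl member, -32.9 kcal/mol, is higher than that for the cyanomethyl member, -34.2 kcal/mol. The last pair of numbers returns to the barriers: the barrier in electronic energy above the separated molecules at B3LYP-D3(BJ)/def2-SVP in the gas phase for the cyanomethyl member, 12.8 kcal/mol, is lower than that for the methoxymethyl member, 14.4 kcal/mol.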